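Question: for the rearrangement `C[C:9](=[CH2:6])[O:3][CH2:1]/[CH:8]=[CH:2]/Cl>>C[C:9]([CH2:6][C@H:2](Cl)[CH:8]=[CH2:1])=[O:3]`, taken through a boat-shaped ring of six reacting atoms, how high is the barrier, how long are the two changing sigma bonds at the saddle point, and where on the way from reactant to product does that saddle point lie?

The forecaster could see the two drawn structures, the list of bonds that change, the boat shape that was asked for, the method and the medium. It could see no energy, no length and no bond order from the calculation.

What the drawings alone tell is this. In the reactant `[CH2:6]=[C:9](C)[O:3][CH2:1]/[CH:8]=[CH:2]/Cl` the oxygen O3 links two three-atom units. One unit is C6, C9 and O3, with the methyl group on C9 and the methylene end at C6. The other unit is C1, C8 and C2, with the chlorine atom on C2. C6-C2 forms and O3-C1 breaks. C9-O3 rises to a double bond and C1-C8 rises to a double bond. C6-C9 drops to a single bond and C8-C2 drops to a single bond. The product `C=C[C@@H](Cl)CC(C)=O` is a methyl ketone with a terminal vinyl group, and its chlorine atom stands on the carbon that has taken up the new bond.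

For the barrier, the forecaster reasoned that a boat suffers from eclipsing and from flagpole contacts between the two fragments. It expected the chlorine atom and the methylene end to come into closer contact in this shape. The barrier should therefore lie noticeably above a typical chair value, in the forecaster's view. For the lengths, the forecaster argued that the ring of a boat is less well organised, so both changing bonds should be somewhat stretched compared with a chair. It also expected the chlorine atom at the site of bond formation to keep the two carbon atoms a little further apart. For the position, the forecaster thought that the methyl group on C9 stabilises the ketone being formed, and it expected that to pull the saddle point toward the reactant. The forecaster pictured the ether bond as only modestly stretched, and it expected the new bond to be still incomplete. The forecaster assumed that the reaction would release much energy. From these points the forecaster concluded that the transition state would be early.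

Now to the computed geometry, one bond at a time. For the new carbon-carbon bond the optimised saddle point has C6-C2 at 2.38 Å at the transition state, against C6-C2 at 1.53 Å at the product end of the path. The blind forecast of 2.30 Å for C6-C2 at the transition state was 0.08 Å too short, which counts as a hit. The ether bond starts out as O3-C1 at 1.42 Å at the reactant end of the path, and the calculation places O3-C1 at 1.96 Å at the transition state. On this distance, the forecast of 1.95 Å for O3-C1 was 0.01 Å too short, which counts as a hit.

The energies need a convention: unless something else is named, an energy here is an electronic energy at M06-2X/def2-TZVP on geometries from B3LYP-D3(BJ)/def2-SVP in the gas phase, and a barrier is counted from the reactant at its lowest located minimum. The overall change is a reaction energy of -17.1 kcal/mol in electronic energy between the separate, relaxed molecules of the two sides at M06-2X/def2-TZVP//B3LYP-D3(BJ)/def2-SVP in the gas phase. The climb to the boat comes out as a barrier in electronic energy above the reactant at its lowest located minimum at M06-2X/def2-TZVP//B3LYP-D3(BJ)/def2-SVP in the gas phase that comes to 38.1 kcal/mol. The blind forecast of 33.0 kcal/mol for the barrier in electronic energy above the reactant at its lowest located minimum at M06-2X/def2-TZVP//B3LYP-D3(BJ)/def2-SVP in the gas phase was 5.1 kcal/mol too low.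

The remaining part of the question is how far the bonds have come, and for that a second convention applies: the charges are IAO charges and the bond orders are of Wiberg's kind, in the IAO basis, at B3LYP-D3(BJ)/def2-SVP. The two sigma bonds appear as C6-C2 with a bond order of 0.31 at the transition state and O3-C1 with a bond order of 0.40. Measured against their whole change, C6-C2 stands at 30% of its change in bond order, and O3-C1 stands at 58% of its change in bond order. O3-C1 is further along than C6-C2 at the transition state. Over both bonds, the two forming and breaking bonds have made 44% of their change in bond order on average at the transition state, and the path runs in one stage. As to the position of the saddle point, the blind forecast that the transition state would be early does not hold: this is a central transition state.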